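`C=C[C:5]#[N+:1][O-:4].COC(=O)[C:8](Cl)=[CH2:3]`

Start with the ring of atoms in which the bonds change, and trace it with me. At the saddle point the reacting atoms form a ring of five: C5, N1 and O4 come from one molecule, C3 and C8 from the other. The whole step is `C=C[C:5]#[N+:1][O-:4].COC(=O)[C:8](Cl)=[CH2:3]>>C=C[C:5]1=[N:1][O:4][CH2:3][C@:8]1(Cl)C(=O)OC`.

Who brings what? The three-atom partner is `C=C[C:5]#[N+:1][O-:4]`. Its C5 carries a vinyl group and is drawn with a triple bond to N1, N1 bears the formal positive charge, and O4 the formal negative one. The two-atom partner is `COC(=O)[C:8](Cl)=[CH2:3]`. Its C8 carries both the chlorine and the methyl ester group, while C3 is a plain methylene end.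

Now read the product, `C=C[C:5]1=[N:1][O:4][CH2:3][C@:8]1(Cl)C(=O)OC`. C5-C8 forms, and O4-C3 forms. That makes two new bonds, and they join the two molecules at both ends. C5-N1 drops to a double bond. C8-C3 drops to a single bond. You can also see which way round the partners have met: the carbon end C5 has gone to the substituted C8, and the oxygen end O4 to the methylene C3. The chlorine and the ester group now stand on a ring carbon with four different neighbours, next to the carbon that holds the vinyl group.

So much the drawings tell you. What do they leave open? How high is the barrier of this step? And how does that number differ when the energy is evaluated at another level, on structures left as they are?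

Before any energy, fix the convention, which I state once: the level is B3LYP-D3(BJ)/def2-SVP in the gas phase and the energies are given in electronic energy, unless something else is named; a barrier is counted from the separated molecules. The saddle point and the minima on both sides were optimised there, and every other level is a single point on those structures.

Now to the barrier of this step: with the saddle point and the minima on both sides kept as optimised at B3LYP-D3(BJ)/def2-SVP, the barrier in electronic energy above the separated molecules in the gas phase comes to 8.3 kcal/mol at B3LYP-D3(BJ)/def2-SVP, 12.1 kcal/mol at B3LYP-D3(BJ)/def2-TZVP, 13.6 kcal/mol at M06-2X/6-311+G(d,p) and 12.0 kcal/mol at M06-2X/6-31G(d).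

What about the reaction energies? At the geometry's own level you find a reaction energy in electronic energy between the separate, relaxed molecules of the two sides at B3LYP-D3(BJ)/def2-SVP in the gas phase that comes to -40.6 kcal/mol. Next comes a reaction energy in electronic energy between the separate, relaxed molecules of the two sides at B3LYP-D3(BJ)/def2-TZVP//B3LYP-D3(BJ)/def2-SVP in the gas phase that comes to -35.1 kcal/mol. Then there is a reaction energy in electronic energy between the separate, relaxed molecules of the two sides at M06-2X/6-311+G(d,p)//B3LYP-D3(BJ)/def2-SVP in the gas phase that comes to -45.4 kcal/mol. The fourth entry is a reaction energy in electronic energy between the separate, relaxed molecules of the two sides at M06-2X/6-31G(d)//B3LYP-D3(BJ)/def2-SVP in the gas phase that comes to -49.1 kcal/mol.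

Now the differences in the barrier, in the same order of levels. Set against B3LYP-D3(BJ)/def2-SVP, B3LYP-D3(BJ)/def2-TZVP//B3LYP-D3(BJ)/def2-SVP raises the barrier, counted from the separated molecules, by 3.8 kcal/mol, both in electronic energy in the gas phase. Set against B3LYP-D3(BJ)/def2-SVP, M06-2X/6-311+G(d,p)//B3LYP-D3(BJ)/def2-SVP raises the barrier, counted from the separated molecules, by 5.3 kcal/mol, both in electronic energy in the gas phase. Set against B3LYP-D3(BJ)/def2-SVP, M06-2X/6-31G(d)//B3LYP-D3(BJ)/def2-SVP raises the barrier, counted from the separated molecules, by 3.7 kcal/mol, both in electronic energy in the gas phase.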